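`CN(C)C(=O)[CH:1]=[N+:2]=[N-:7].NC(=O)[CH:5]=[CH2:8]`

Two bonds have to be made in this case, C1-C8 and N7-C5, and none is broken outright. The partners are the diazo compound `CN(C)C(=O)C=[N+]=[N-]`, drawn with labels as `CN(C)C(=O)[CH:1]=[N+:2]=[N-:7]`, and the alkene `C=CC(N)=O`, drawn with labels as `NC(=O)[CH:5]=[CH2:8]`. C1 is the carbon of the diazo unit that carries the dimethylamide group; it is joined to N2, which bears the formal positive charge, and N2 is joined to the terminal N7, which bears the formal negative charge. In the alkene, C5 carries the primary amide group and C8 is the methylene end. The product `CN(C)C(=O)[C@@H:1]1[N:2]=[N:7][C@H:5](C(N)=O)[CH2:8]1` is a ring of five atoms, in which C1 is linked to C8 and N7 to C5. As drawn, C1-N2 drops to a single bond. Likewise, C8-C5 drops to a single bond. At the transition state the reacting atoms C1, N2, N7, C5 and C8 form a ring of five.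

The structures leave several matters open. Does the ring close in a single passage, or is there a halt on the way? Where on the path does the transition state lie? How far has each of the two new bonds come at a given point? How high is the barrier?

Two conventions are needed for what comes next. On the descriptors, charges are IAO charges and bond orders are Wiberg bond orders in the IAO basis. On the energies, unless something else is named, an energy here is an electronic energy at B3LYP-D3(BJ)/def2-SVP in the gas phase, and a barrier is counted from the complex of the two partners.

As to the overall form of the path, the path runs in one stage. The discussion can then proceed from the reactant end, with attention to the two contacts between the partners, the one at the methylene end and the one at the amide-bearing carbon. In the calculation, at 25% of the stretch of the path in which the bonds change the electronic energy at B3LYP-D3(BJ)/def2-SVP in the gas phase is 14.1 kcal/mol above the complex of the two partners, with C1-C8 at 2.31 Å (bond order 0.22), N7-C5 at 2.52 Å (0.13).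

The next matter is the position of the saddle point. According to the computed path, the transition state lies at 38% of the stretch of the path in which the bonds change, and judged by how far the bond changes have come, the transition state is early. The height of that point is a barrier in electronic energy above the complex of the two partners at B3LYP-D3(BJ)/def2-SVP in the gas phase that comes to 16.2 kcal/mol. A single-point evaluation on the same geometry yields a barrier in electronic energy above the complex of the two partners at ωB97M-V/def2-TZVP//B3LYP-D3(BJ)/def2-SVP in the gas phase that comes to 17.4 kcal/mol.

On the question of how the two new bonds progress, only the individual markers are available. For the carbon-carbon contact, C1-C8 reaches half of its change at 43% of the stretch of the path in which the bonds change. For the nitrogen-carbon contact, N7-C5 reaches half of its change at 59% of that stretch.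

What remains is the product end, where the point of interest is how closely the two contacts have come to the bonds of the closed ring. There, at 97% of the stretch of the path in which the bonds change the electronic energy at B3LYP-D3(BJ)/def2-SVP in the gas phase is 15.4 kcal/mol below the complex of the two partners, with C1-C8 at 1.56 Å (bond order 0.96), N7-C5 at 1.65 Å (0.86).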